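What the forecaster could see was the drawn reaction, `O=CC[NH:6][CH:8]=O>>[H][H].O=CC[N:6]=[C:8]=O`, the list of bonds that change, and the level and medium asked for. What it could not see was any energy, any length, or any other number of the calculation. The structures themselves say this: in `O=CC[NH:6][CH:8]=O` the nitrogen N6 carries H6 and is joined to the formyl carbon C8, which carries H8. The bond C8-H8 breaks, N6-H6 breaks, and H6-H8 forms, so that dihydrogen leaves and `O=[C:8]=[N:6]CC=O` remains. The reacting atoms, H6, N6, C8 and H8, close a ring of four atoms at the transition state. The formylmethyl group on N6 takes no part in the bond changes.

The forecaster reasoned that a four-centre loss of dihydrogen would be disfavoured by orbital symmetry in its least-motion form. It reasoned that the two hydrogens would have to come within bonding distance while still partly bound to carbon and nitrogen. Two strong sigma bonds would have to be given up in a tight ring, and the forecaster concluded that the barrier should rank among the highest for closed-shell unimolecular steps. The forecaster thought that the group on nitrogen would weaken the donating power of the lone pair slightly, and that it should not ease the step noticeably. The forecaster assumed that disrupting the amide conjugation of the reactant would add to the cost. As to geometry, the forecaster judged that the bond from carbon to hydrogen would be the hardest to break and should be stretched substantially at the saddle point. The forecaster pictured the new bond between the two hydrogens as already quite short there. From a new bond expected to be largely made and a carbon-hydrogen bond expected to be largely gone, the forecaster inferred that the transition state would lie late on the path.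

Turning to the computed geometry, the optimised reactant has C8-H8 measuring 1.12 Å at the reactant end of the path, and the saddle point has C8-H8 measuring 1.50 Å at the transition state. The forecast of 1.50 Å for C8-H8 was exactly right, which counts as a hit. The other bond of interest in the ring is the new one: the saddle point shows H6-H8 measuring 1.00 Å, against H6-H8 measuring 0.76 Å at the product end of the path. For this distance, the blind forecast of 1.05 Å for H6-H8 at the transition state was 0.05 Å too long, which counts as a hit. The saddle point is characterised by a single imaginary frequency of 1926i cm-1.

The height of the step needs a convention: what follows is electronic energy at M06-2X/def2-TZVP on geometries from B3LYP-D3(BJ)/def2-SVP in the gas phase wherever nothing else is named, with each barrier counted from the minimum at the reactant end of the path. The calculation finds a barrier of 88.7 kcal/mol in electronic energy above the minimum at the reactant end of the path at M06-2X/def2-TZVP//B3LYP-D3(BJ)/def2-SVP in the gas phase. On the energy, the blind forecast of 78.0 kcal/mol for the barrier in electronic energy above the minimum at the reactant end of the path at M06-2X/def2-TZVP//B3LYP-D3(BJ)/def2-SVP in the gas phase was 10.7 kcal/mol too low.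

There remains the position of the saddle point on the path. Here the bond orders are of Wiberg's kind, in the IAO basis and the charges are IAO charges, at B3LYP-D3(BJ)/def2-SVP. In these terms H6-H8 has covered 35% of the way to its product bond order at the transition state, while C8-H8 has covered 59% of the way to its product bond order and N6-H6 has covered 62% of the way to its product bond order. Across the ring, the three forming and breaking bonds have made 52% of their change in bond order on average. The blind forecast that the transition state would be late does not hold: the saddle point is central.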